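`CCC[N+:7]([BH-:1](C)C)=[CH2:3]>>CCC[N:7]([B:1](C)C)[CH3:3]`

`C[BH-:1](C)[N+:7](c1cccc(Cl)c1)=[CH2:3]>>C[B:1](C)[N:7](c1cccc(Cl)c1)[CH3:3]`

The pair shown is made of two reactions of a single class: from left to right as drawn, a hydride shift from boron to carbon in the Lewis adduct of a borane and an imine each time.

The propyl member and the 3-chlorophenyl member share one core: N7 is bonded to boron B1 and to the methylene carbon C3. On the left-hand side of both, B1 holds two methyl groups and the hydrogen H1 and carries a formal minus charge, while N7 carries a formal plus charge and a double bond to C3. On the right-hand side both formal charges are gone. B1 has three bonds, two to its methyl groups and one to N7, and C3 is now a methyl carbon on N7. The new bond on the right is H1-C3, B1-H1 is gone, and C3-N7 drops to a single bond. One group separates the two members, and it stands on N7 on both sides of each reaction. In the propyl member it is a straight chain of three carbons, bonded to N7 through its end carbon. In the 3-chlorophenyl member it is a benzene ring bonded to N7 through a ring carbon, with chlorine on the ring carbon meta to that one. N7 is itself an atom whose bonds change, and it is bonded to both B1 and C3, the two atoms that hold H1 on either side.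

Only the medium changes; the reaction energies stay electronic and at B3LYP-D3(BJ)/def2-SVP; reactants and products keep their gas-phase structures, and the solvent model is applied to these in a single-point calculation; both reaction energies are defined alike: the difference between the reactant and the product, each at its lowest located minimum, with the left-hand side subtracted; lower means further towards the negative; at 1.0 kcal/mol or less apart, two reaction energies are too close to call.

For the reaction energy in the gas phase the calculation returns -34.9 kcal/mol for the propyl member and -37.9 kcal/mol for the 3-chlorophenyl member, so that the 3-chlorophenyl member lies 3.0 kcal/mol lower.

Taken in a conductor-like polarizable continuum model of toluene, the reaction energy is -32.1 kcal/mol in the propyl member's case and -35.6 kcal/mol in the 3-chlorophenyl member's: a difference of 3.5 kcal/mol, and the 3-chlorophenyl member lies lower.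

The difference, the 3-chlorophenyl member's reaction energy less the propyl member's, is what a formal exchange would cost or give: the 3-chlorophenyl member's reaction forwards together with the propyl member's backwards.

The propyl member's reaction energy shifts by +2.8 kcal/mol between the gas phase and the conductor-like model of toluene; the 3-chlorophenyl member's shifts by +2.3 kcal/mol; with its sign, the difference is -3.0 kcal/mol before and -3.5 kcal/mol after the change, 0.5 kcal/mol apart.

For 115 pairs from 80 reactions of the class, one reaction energy shifts by 3.0 kcal/mol and a pair's difference by 0.4 kcal/mol (median sizes); in eight pairs out of ten the difference changes by 0.6 kcal/mol at most; 79 pairs can be ranked in the gas phase, and in the conductor-like model of toluene the ranking is unchanged in 72, reversed in none and lost, as too close, in 7; that count includes this pair.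

If a further pair from the class is to be judged, the difference in the conductor-like model of toluene can be put equal to the one in the gas phase, a rule that is off by 0.6 kcal/mol or less eight times out of ten; in 72 of the 79 ranked pairs the lower member stays the same; for a single reaction energy the median shift is 3.0 kcal/mol, two times the difference's 0.4 kcal/mol or more; whether the continuum model is right in itself, these counts do not say.

This pair's own difference changes by 0.5 kcal/mol between the two settings, within the rule's 0.6 kcal/mol; the 3-chlorophenyl member stays the lower member, in the gas phase and in the conductor-like model of toluene.

How often such an estimate holds was counted on some computed cases of the class; for further cases it may hold less often.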